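`N#CC[C:9]#[N+:6][S-:7].COC(=O)[C:8](SC)=[CH2:4]`

Bonds to make on this one: C9-C4 and S7-C8, read off the drawn reaction `N#CC[C:9]#[N+:6][S-:7].COC(=O)[C:8](SC)=[CH2:4]>>COC(=O)[C@:8]1(SC)[S:7][N:6]=[C:9](CC#N)[CH2:4]1`. As drawn, from left to right, this step is a 1,3-dipolar cycloaddition of a nitrile sulfide to an alkene.

Left side, the nitrile sulfide `N#CC[C:9]#[N+:6][S-:7]`: a cyanomethyl group sits on C9, C9 is triple-bonded to N6, and N6 is joined to the terminal S7. Formal charges are plus on N6 and minus on S7. Its partner is the alkene `[CH2:4]=[C:8](SC)C(=O)OC`, where C4 is a methylene end, double-bonded to C8, and C8 carries a methylthio group and a methyl ester group.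

Right side, one molecule, `COC(=O)[C@@:8]1(SC)[CH2:4][C:9](CC#N)=[N:6][S:7]1`, with a five-membered ring and no formal charges. The ring runs S7, N6, C9, C4, C8 and back to S7. C9-C4 ties the carbon with the cyanomethyl group to the methylene end, and S7-C8 ties the sulfur end to the carbon with the methylthio and ester groups. No bond breaks outright as drawn: C4-C8 drops to a single bond, and C9-N6, triple on the left, is drawn double on the right. C8 ends up with four different neighbours, S7, C4, the methylthio sulfur and the ester carbon, and the product is drawn with one configuration there.

The energies are electronic, in the gas phase; each reaction energy is taken between the separate, relaxed molecules of the two sides; the geometries come from B3LYP-D3(BJ)/def2-SVP and stay the same at both levels. This step's reaction energy reads -51.4 kcal/mol at B3LYP-D3(BJ)/def2-SVP and -48.0 kcal/mol at B3LYP-D3(BJ)/def2-TZVP; the shift is +3.4 kcal/mol. In this class, with 792 steps counted, the same change of level shifts the reaction energy by +3.6 kcal/mol in the median, by +2.7 kcal/mol to +4.7 kcal/mol in eight of ten; this step, one of those counted, lies inside that span. For a further step of this class, the reaction energy at B3LYP-D3(BJ)/def2-TZVP is estimated as the one at B3LYP-D3(BJ)/def2-SVP plus 3.6 kcal/mol, give or take 1.1 kcal/mol, as far as that span reaches from the median; such a margin covers the move from one level to the other and says nothing of the error left at the second. Worked on this step, -51.4 kcal/mol plus 3.6 kcal/mol makes -47.8 kcal/mol, where B3LYP-D3(BJ)/def2-TZVP gives -48.0 kcal/mol, 0.2 kcal/mol away, inside the margin. With the geometries unchanged, a better level, ωB97M-V/def2-TZVP, gives this step a reaction energy of -58.5 kcal/mol.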